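`C[S@@:2](=O)[O:8][CH2:3][C:9](c1ccccc1Cl)=[CH2:1]`

Take the ring of five atoms in which the bonds change, S2, O8, C3, C9 and C1, and take it from the drawing alone: `C[S@@:2](=O)[O:8][CH2:3][C:9](c1ccccc1Cl)=[CH2:1]>>C[S@:2](=O)([CH2:1][C:9](c1ccccc1Cl)=[CH2:3])=[O:8]`. The step drawn here, read from left to right, is a [2,3] rearrangement of an allyl sulfinate to an allyl sulfone.

Check the connections atom by atom. S2 carries a methyl group, a double bond to one oxygen and a single bond to O8. O8 leads to the methylene carbon C3, and C3 is joined to C9. C9 bears the chlorophenyl ring and the double bond to the methylene end C1. On the right of the arrow, S2 is bonded to C1 and holds two oxygens by double bonds, and C3 stands as the methylene end on C9. The oxygen that leaves C3 is O8, and it stays on S2. So the drawing demands two changes of partner: C1-S2 forms and C3-O8 breaks. In the same step, C9-C3 rises to a double bond, C1-C9 drops to a single bond and O8-S2 gains double-bond character. The chlorophenyl ring and the methyl group stand outside the ring of five atoms.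

The drawing ends there; every claim from here on has to come from the calculation. The level is B3LYP-D3(BJ)/def2-SVP in the gas phase and the energies are given in electronic energy, unless something else is named; a barrier is counted from the minimum at the reactant end of the path. Bond orders are Wiberg bond orders in the IAO basis.

What do C1-S2 and C3-O8 look like on the climb? At 24% of the stretch of the path in which the bonds change the electronic energy at B3LYP-D3(BJ)/def2-SVP in the gas phase is 33.1 kcal/mol above the minimum at the reactant end of the path, with C1-S2 at 2.55 Å (bond order 0.16), C3-O8 at 1.88 Å (0.57).

Where, then, is the transition state? The transition state lies at 35% of the stretch of the path in which the bonds change. How high does that saddle point stand? The calculation gives a 35.1 kcal/mol barrier in electronic energy above the minimum at the reactant end of the path at B3LYP-D3(BJ)/def2-SVP in the gas phase. Beside it stands a 36.6 kcal/mol barrier in electronic energy above the minimum at the reactant end of the path at ωB97M-V/def2-TZVP//B3LYP-D3(BJ)/def2-SVP in the gas phase.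

How much of the change in bond order has happened by then? The two forming and breaking bonds have made 47% of their change in bond order at the transition state, on average: by that measure (under 40% early, over 60% late) it is central; where it lies on the way, in per cent of the stretch, is another measure.

Do C3-O8 and C1-S2 change together, or one after the other? Along the path C3-O8 changes before C1-S2. At the saddle point itself, which of the two has moved further? At the transition state, C3-O8 is further along than C1-S2. A sceptic wants that in figures: where does each bond pass the midpoint of its change? C3-O8 reaches half of its change at 29% of the stretch of the path in which the bonds change, and C1-S2 reaches half of its change at 51% of that stretch. The path runs in one stage.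

Test the pair C1-S2 and C3-O8 once more: at 75% of the stretch of the path in which the bonds change the electronic energy at B3LYP-D3(BJ)/def2-SVP in the gas phase is 22.8 kcal/mol above the minimum at the reactant end of the path, with C1-S2 at 2.12 Å (bond order 0.57), C3-O8 at 2.48 Å (0.07). At 75% of that stretch the path is not yet at its end: the energy there lies 20.2 kcal/mol above the minimum at the product end of the path. The drawn step carries a reaction energy in electronic energy between the minima at the two ends of the path at B3LYP-D3(BJ)/def2-SVP in the gas phase that comes to 2.6 kcal/mol. The def2-SVP basis is too small for the bonds of oxidised sulfur. With the geometries unchanged, a better level, ωB97M-V/def2-TZVP, gives this step a reaction energy of -11.2 kcal/mol. In electronic energy the step is therefore downhill, not uphill.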